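What can be read off the drawings? The carbene `[Cl:2][C:7][Cl:3]` is common to both members, with two chlorines on C7. Its partner is `[CH:6]#[C:9][Si](C)(C)C` in the trimethylsilyl member and `[CH:6]#[CH:9]` in the hydrogen member. C6 carries a hydrogen in both. The group that varies stands on C9, and C9 is itself a reacting atom: C7-C6 and C7-C9 form in the same step. The products, `C[Si](C)(C)C1=CC1(Cl)Cl` and `ClC1(Cl)C=C1`, each hold a three-membered ring.

What might the group do to the barrier? The forecaster reasoned that the carbene would act as an electrophile and draw on the filled pi orbital of the alkyne. It reasoned that silicon would push electron density onto C9 and lift that orbital. It expected some positive character to appear on C9 as well, and it thought, probably mistakenly, that the silicon should delocalize part of it; silicon does that mainly for positive charge on the beta carbon, here C6. The forecaster expected the size of the trimethylsilyl group to work the other way. The forecaster concluded that the electronic effect would outweigh the size of the group, and that the trimethylsilyl member would have the lower barrier.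

What follows is electronic energy at ωB97M-V/def2-TZVP on geometries from B3LYP-D3(BJ)/def2-SVP in the gas phase wherever nothing else is named, with each barrier counted from the separated molecules. On the sign of the effect, the blind forecast that the trimethylsilyl member would have the lower barrier holds: the barrier in electronic energy above the separated molecules at ωB97M-V/def2-TZVP//B3LYP-D3(BJ)/def2-SVP in the gas phase for the trimethylsilyl member, 3.8 kcal/mol, is lower than that for the hydrogen member, 6.8 kcal/mol. As for its size, the blind forecast of 1.5 kcal/mol for the gap by which the trimethylsilyl member would lie below the other, both barriers taken in electronic energy above the separated molecules at ωB97M-V/def2-TZVP//B3LYP-D3(BJ)/def2-SVP in the gas phase, came out 1.5 kcal/mol too small, which counts as a hit. Put as one difference between the two members, the barrier in electronic energy above the separated molecules at ωB97M-V/def2-TZVP//B3LYP-D3(BJ)/def2-SVP in the gas phase of the trimethylsilyl member lies 3.0 kcal/mol below that of the hydrogen member.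

A barrier alone leaves the bonds unexamined. The charges are IAO charges and the bond orders are of Wiberg's kind, in the IAO basis, at B3LYP-D3(BJ)/def2-SVP. Where on the path does each transition state stand? The transition state is early in both members. How far have C7-C6 and C7-C9 come in each member? The mean share of their change in bond order that the two forming bonds have made at the transition state of the hydrogen member, 28%, is smaller than that at the transition state of the trimethylsilyl member, 34%.

What sits on C9, the atom that carries the group? The charge on C9 at the transition state of the trimethylsilyl member, -0.25 e, is more negative than that at the transition state of the hydrogen member, -0.16 e. And what of C7, C6 and the evenness of the two forming bonds? The two members are about the same in the charge on C7, the charge on C6 and the synchronicity, all at the transition state.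

Where does each step end? The reaction energy in electronic energy between the separate, relaxed molecules of the two sides at ωB97M-V/def2-TZVP//B3LYP-D3(BJ)/def2-SVP in the gas phase for the trimethylsilyl member, -63.7 kcal/mol, is higher than that for the hydrogen member, -64.9 kcal/mol.

A sceptic still has to ask how far the barriers hang on the method. The barrier in electronic energy above the separated molecules at B3LYP-D3(BJ)/def2-SVP in the gas phase for the trimethylsilyl member, -2.3 kcal/mol, is lower than that for the hydrogen member, 1.1 kcal/mol.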